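As drawn in `CCCC[S:3]C.C[CH2:9][Cl:7]>>CCCC[S@+:3](C)[CH2:9]C.[Cl-:7]`, S3 carries a butyl chain and a methyl group, while C9 carries a methyl group and Cl7. The step drawn here, read from left to right, is a bimolecular alkylation of a sulfide by an alkyl halide to a sulfonium salt. Two bonds change: S3-C9 forms and C9-Cl7 breaks. The left side holds two neutral molecules; the right side holds a cation with its positive charge on S3 and a free chloride anion.

What can be asked of these structures before any energy is known? The forecaster reasoned that the neutral sulfur should be a good nucleophile toward a primary carbon, with chloride a reasonable leaving group. The forecaster expected a polar transition state with considerable charge separation, lying above the separated molecules even in the continuum. It thought the step should be slow at room temperature. For the products, the forecaster reasoned that the continuum would recover a great deal of the cost of two separated ions. The forecaster concluded that the step should still lie uphill in electronic energy, since the sulfide should be a weak enough nucleophile.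

Before any number can answer this, one has to ask what sort of energy it is and where its zero lies. The level is ωB97M-V/def2-TZVP//B3LYP-D3(BJ)/ma-def2-SVP (with p functions on hydrogen) in a conductor-like polarizable continuum model of acetonitrile and the energies are given in electronic energy, unless something else is named; a barrier is counted from the separated molecules; the geometries were optimised in that medium too. How high, then, is the saddle point? The calculation arrives at a barrier in electronic energy above the separated molecules at ωB97M-V/def2-TZVP//B3LYP-D3(BJ)/ma-def2-SVP (with p functions on hydrogen) in a conductor-like polarizable continuum model of acetonitrile that comes to 21.8 kcal/mol. The blind forecast of 26.0 kcal/mol for the barrier in electronic energy above the separated molecules at ωB97M-V/def2-TZVP//B3LYP-D3(BJ)/ma-def2-SVP (with p functions on hydrogen) in a conductor-like polarizable continuum model of acetonitrile lies 4.2 kcal/mol over the calculated value.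

Is that bare electronic energy the quantity to trust, though? Each further kind of energy has to be checked in turn. With zero-point energy, the count stands at a barrier in electronic energy with zero-point energy above the separated molecules at ωB97M-V/def2-TZVP//B3LYP-D3(BJ)/ma-def2-SVP (with p functions on hydrogen) in a conductor-like polarizable continuum model of acetonitrile that comes to 21.7 kcal/mol. Next in line is a barrier in enthalpy above the separated molecules at ωB97M-V/def2-TZVP//B3LYP-D3(BJ)/ma-def2-SVP (with p functions on hydrogen) in a conductor-like polarizable continuum model of acetonitrile that comes to 22.1 kcal/mol. What does the free energy add? The free energy of activation is the free-energy difference between the saddle point and the starting state, the quantity that sets the rate of the step. The harmonic treatment yields a barrier in free energy (harmonic, 1 atm) above the separated molecules at ωB97M-V/def2-TZVP//B3LYP-D3(BJ)/ma-def2-SVP (with p functions on hydrogen) in a conductor-like polarizable continuum model of acetonitrile that comes to 31.8 kcal/mol. How much hangs on the low modes? Their treatment after Grimme brings a barrier in free energy (low modes after Grimme, 1 atm) above the separated molecules at ωB97M-V/def2-TZVP//B3LYP-D3(BJ)/ma-def2-SVP (with p functions on hydrogen) in a conductor-like polarizable continuum model of acetonitrile that comes to 33.1 kcal/mol. And the standard state? The harmonic figure on the other standard state is a barrier in free energy (harmonic, 1 M) above the separated molecules at ωB97M-V/def2-TZVP//B3LYP-D3(BJ)/ma-def2-SVP (with p functions on hydrogen) in a conductor-like polarizable continuum model of acetonitrile that comes to 29.9 kcal/mol. With the low modes after Grimme, the same standard state carries a barrier in free energy (low modes after Grimme, 1 M) above the separated molecules at ωB97M-V/def2-TZVP//B3LYP-D3(BJ)/ma-def2-SVP (with p functions on hydrogen) in a conductor-like polarizable continuum model of acetonitrile that comes to 31.2 kcal/mol.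

One assumption remains unexamined: every one of these counts began at the separated molecules. The reactant end of the path has a minimum of its own, the complex of the two partners. How far apart do the two zeros lie? Counted from the complex of the two partners the barrier in electronic energy at B3LYP-D3(BJ)/ma-def2-SVP (with p functions on hydrogen) in a conductor-like polarizable continuum model of acetonitrile is 2.9 kcal/mol higher than counted from the separated molecules. One caution: in a basis of this size each partner borrows the other's basis functions once the two are close, which lowers the complex and the transition state by a few kcal/mol against the separated molecules (basis-set superposition). What does each kind of energy say from that minimum? The electronic count comes out as a barrier in electronic energy above the complex of the two partners at ωB97M-V/def2-TZVP//B3LYP-D3(BJ)/ma-def2-SVP (with p functions on hydrogen) in a conductor-like polarizable continuum model of acetonitrile that comes to 24.2 kcal/mol. The free-energy count on the same footing is a barrier in free energy (harmonic, 1 M) above the complex of the two partners at ωB97M-V/def2-TZVP//B3LYP-D3(BJ)/ma-def2-SVP (with p functions on hydrogen) in a conductor-like polarizable continuum model of acetonitrile that comes to 24.9 kcal/mol.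

Where, finally, does the step lead? The path ends with a -7.1 kcal/mol reaction energy in electronic energy between the minima at the two ends of the path at ωB97M-V/def2-TZVP//B3LYP-D3(BJ)/ma-def2-SVP (with p functions on hydrogen) in a conductor-like polarizable continuum model of acetonitrile. The same two minima also show a -10.4 kcal/mol reaction energy in electronic energy between the minima at the two ends of the path at B3LYP-D3(BJ)/ma-def2-SVP (with p functions on hydrogen) in a conductor-like polarizable continuum model of acetonitrile. The separated species show a -2.1 kcal/mol reaction energy in electronic energy between the separate, relaxed molecules of the two sides at ωB97M-V/def2-TZVP//B3LYP-D3(BJ)/ma-def2-SVP (with p functions on hydrogen) in a conductor-like polarizable continuum model of acetonitrile. Concerning the products, the blind forecast of 11.0 kcal/mol for the reaction energy in electronic energy between the separate, relaxed molecules of the two sides at ωB97M-V/def2-TZVP//B3LYP-D3(BJ)/ma-def2-SVP (with p functions on hydrogen) in a conductor-like polarizable continuum model of acetonitrile lies 13.1 kcal/mol over the calculated value.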